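The forecaster thought first of a heterolytic ring opening. I follow that thought before I look at any number.

Here is what I can read off the drawing. The reactant is `C1N[C:8]12[NH:6][NH:1]2`. Two three-membered rings share the carbon C8. One ring holds C8, N6 and N1. The other holds C8, a methylene carbon and a nitrogen. The product is `[H]/[N:1]=[NH+:6]\[C-:8]1CN1`. C8-N1 breaks. No hydrogen changes its place. As drawn, N6 then bears a positive formal charge and C8 a negative one. N6-N1 rises to a double bond. The ring with the methylene carbon stays closed.

Now the forecaster's chain. The forecaster reasoned that the energetics would be governed by the cost of the charge-separated product without a solvent around it. It reasoned that opening a small ring would give some relief, but that this relief would be outweighed by the separation of charge. It thought that a negative charge on a small-ring carbon next to a nitrogen would be costly. It thought that the positive nitrogen, with one hydrogen only, would spread its charge poorly. The forecaster concluded that the product should lie high above the reactant. The transition state should therefore look like the product and come late. The breaking bond was expected to be long at that point. The forecaster argued that the barrier should lie above the thermodynamic cost and would be high.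

I commit to that picture and move to the calculation.

I start with geometry. The bond to watch is C8-N1. The optimised structures show a C8-N1 distance of 1.41 Å at the reactant end of the path and a C8-N1 distance of 2.02 Å at the transition state. On this length, the forecast of 2.15 Å for C8-N1 came out 0.13 Å too long, which counts as a hit.

Next question: how far has the bond come at the saddle point? A word on conventions: the charges are IAO charges and the bond orders are of Wiberg's kind, in the IAO basis, at B3LYP-D3(BJ)/def2-SVP. The saddle point has C8-N1 with a bond order of 0.55 at the transition state. Its two neighbours in the ring of three reacting atoms are C8-N6 with a bond order of 1.30 and N6-N1 with a bond order of 1.08. In terms of progress, C8-N1 has covered 74% of the way to its product bond order. The path has a single stage. As for the place of the saddle point on the path, the blind forecast that the transition state would be late holds: this is a late transition state.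

I check the charges on the two atoms that part. The carbon carries 0.29 e on C8 at the reactant end of the path and 0.22 e on C8 at the transition state. The nitrogen carries -0.36 e on N1 at the reactant end of the path and -0.49 e on N1 at the transition state.

Now the energies. The convention comes in here: barriers are counted from the minimum at the reactant end of the path; unless something else is named they are given in electronic energy, in the gas phase, at ωB97M-V/def2-TZVP//B3LYP-D3(BJ)/def2-SVP. For the two ends, the calculation finds a reaction energy in electronic energy between the minima at the two ends of the path at ωB97M-V/def2-TZVP//B3LYP-D3(BJ)/def2-SVP in the gas phase that comes to 22.8 kcal/mol. How high is the climb? The saddle point stands for a barrier in electronic energy above the minimum at the reactant end of the path at ωB97M-V/def2-TZVP//B3LYP-D3(BJ)/def2-SVP in the gas phase that comes to 57.8 kcal/mol. The blind forecast of 42.0 kcal/mol for the barrier in electronic energy above the minimum at the reactant end of the path at ωB97M-V/def2-TZVP//B3LYP-D3(BJ)/def2-SVP in the gas phase came out 15.8 kcal/mol too low.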